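In `CC[N+:8](=[CH2:9])[O-:5].CC[N:2]=[C:6]=[S:7]>>CC[N:8]1[CH2:9][S:7]/[C:6](=[N:2]/CC)[O:5]1`, two bonds have to be made, C9-S7 and O5-C6, and neither pair of atoms is joined in the starting materials. No bond is drawn as breaking outright. C9-N8 drops to a single bond, and S7-C6 drops to a single bond. The nitrone `[CH2:9]=[N+:8]([O-:5])CC` brings a chain of three atoms: the methylene carbon C9, the nitrogen N8 with its formal positive charge, and the oxygen O5 with its formal negative charge. An ethyl group stands on N8 on both sides of the arrow. The isothiocyanate `CC[N:2]=[C:6]=[S:7]` brings a second chain of three atoms, N2, C6 and S7, with C6 in the middle and doubly bonded to both neighbours. The product `CC/[N:2]=[C:6]1\[O:5][N:8](CC)[CH2:9][S:7]1` holds a five-membered ring. That ring runs through N8, C9, S7, C6 and O5, and the formal charges of the nitrone are gone from the drawing. N2 stands outside the ring, carries the second ethyl group, and is drawn with a double bond to C6.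

As drawn, from left to right, this step is a 1,3-dipolar cycloaddition of a nitrone to an isothiocyanate. This way round at the carbon-sulfur double bond is one of several ways in which these two partners could add: at either double bond of the isothiocyanate group, and either way round at each; calculation alone does not settle which way such partners take in an experiment.

How high does the saddle point between these structures lie? Is that height a single number, or does it depend on how the energy is taken? How far does a solvent continuum move it, and where does the path end?

The setting, unless another is named: electronic energy, ωB97M-V/def2-TZVP//B3LYP-D3(BJ)/def2-SVP, the gas phase, with a barrier measured from the separated molecules. The calculation assigns this saddle point a 10.3 kcal/mol barrier above the separated molecules, in electronic energy at ωB97M-V/def2-TZVP//B3LYP-D3(BJ)/def2-SVP in the gas phase.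

The same saddle point carries other numbers as well. Side by side, on the geometries optimised at B3LYP-D3(BJ)/def2-SVP, the saddle point's and those of the minima on both sides, the barrier in electronic energy above the separated molecules in the gas phase comes to 7.5 kcal/mol at B3LYP-D3(BJ)/def2-SVP, 14.3 kcal/mol at B3LYP/6-31G(d), 12.3 kcal/mol at B3LYP-D3(BJ)/def2-TZVP, 6.1 kcal/mol at PBE0-D3(BJ)/def2-SVP and 10.3 kcal/mol at ωB97M-V/def2-TZVP.

Each of these can also be read against the level that produced the geometries. In the first comparison, from B3LYP-D3(BJ)/def2-SVP to B3LYP/6-31G(d)//B3LYP-D3(BJ)/def2-SVP the barrier, counted from the separated molecules, rises by 6.8 kcal/mol; both barriers are in electronic energy in the gas phase. Turning to the second comparison, from B3LYP-D3(BJ)/def2-SVP to B3LYP-D3(BJ)/def2-TZVP//B3LYP-D3(BJ)/def2-SVP the barrier, counted from the separated molecules, rises by 4.8 kcal/mol; both barriers are in electronic energy in the gas phase. The third comparison changes the functional, and from B3LYP-D3(BJ)/def2-SVP to PBE0-D3(BJ)/def2-SVP//B3LYP-D3(BJ)/def2-SVP the barrier, counted from the separated molecules, falls by 1.4 kcal/mol; both barriers are in electronic energy in the gas phase.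

A continuum in place of the gas phase is the remaining variation, and it comes in two models for each of two solvents. For acetonitrile, at B3LYP-D3(BJ)/def2-SVP, in electronic energy, a conductor-like polarizable continuum model of acetonitrile in place of the gas phase raises the barrier, counted from the separated molecules, by 2.1 kcal/mol. With the second model of that solvent, at B3LYP-D3(BJ)/def2-SVP, in electronic energy, the SMD (solvation model based on density) continuum model of acetonitrile in place of the gas phase moves the barrier, counted from the separated molecules, by 1.0 kcal/mol: the two values count as about the same. For toluene, at B3LYP-D3(BJ)/def2-SVP, in electronic energy, a conductor-like polarizable continuum model of toluene in place of the gas phase raises the barrier, counted from the separated molecules, by 1.2 kcal/mol. With the second model of toluene, at B3LYP-D3(BJ)/def2-SVP, in electronic energy, the SMD (solvation model based on density) continuum model of toluene in place of the gas phase raises the barrier, counted from the separated molecules, by 1.4 kcal/mol.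

What remains is the far end of the path, the closed ring.

The step has a reaction energy of -10.0 kcal/mol between the minima at the two ends of the path, in electronic energy at ωB97M-V/def2-TZVP//B3LYP-D3(BJ)/def2-SVP in the gas phase.

The step shows a reaction energy of -1.9 kcal/mol between the minima at the two ends of the path, in electronic energy at B3LYP-D3(BJ)/def2-SVP in the gas phase.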